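The bonds to be made in `C[C:4](C)=[S+:2][O-:9].Fc1ccccc1[C:7]#[CH:6]>>C[C:4]1(C)[S:2][O:9][CH:6]=[C:7]1c1ccccc1F` are C4-C7 and O9-C6. C4 carries the two methyl groups and is double-bonded to S2, which bears a formal positive charge. O9, bonded to S2, bears a formal negative charge. C7 is the alkyne carbon that carries the fluorophenyl ring, and C6 is the terminal alkyne carbon with its hydrogen. In the drawing, no bond has to break outright: C4-S2 drops to a single bond, and C7-C6 drops from a triple to a double bond. The product holds a five-membered ring of C4, S2, O9, C6 and C7, and the formal charges on S2 and O9 are gone. The step drawn here, read from left to right, is a 1,3-dipolar cycloaddition of a sulfine (a thiocarbonyl oxide) to an alkyne.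

The saddle point of this step and the minima on both sides were optimised at B3LYP-D3(BJ)/def2-SVP, and at that saddle point the reacting atoms form a ring of five atoms. Every other level here is a single point on those geometries. How high is the barrier, how much energy separates the two sides, and how far do these numbers differ from level to level? The setting, unless another is named: electronic energy, B3LYP-D3(BJ)/def2-SVP, the gas phase, with a barrier measured from the separated molecules. The calculation finds a barrier of 11.7 kcal/mol in electronic energy above the separated molecules at B3LYP-D3(BJ)/def2-SVP in the gas phase. For the whole step it has a reaction energy of -57.0 kcal/mol in electronic energy between the separate, relaxed molecules of the two sides at B3LYP-D3(BJ)/def2-SVP in the gas phase.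

What happens when the basis set of the optimisation stays and another functional takes its place? That single point yields a barrier of 11.2 kcal/mol in electronic energy above the separated molecules at PBE0-D3(BJ)/def2-SVP//B3LYP-D3(BJ)/def2-SVP in the gas phase. The two sides of the step stand apart by a reaction energy of -63.9 kcal/mol in electronic energy between the separate, relaxed molecules of the two sides at PBE0-D3(BJ)/def2-SVP//B3LYP-D3(BJ)/def2-SVP in the gas phase. Going from B3LYP-D3(BJ)/def2-SVP to PBE0-D3(BJ)/def2-SVP//B3LYP-D3(BJ)/def2-SVP, in electronic energy in the gas phase, moves the barrier, counted from the separated molecules, by 0.5 kcal/mol: the two values count as about the same.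

The next two levels share one functional and differ in basis set. What does each of them give? One yields a barrier of 17.2 kcal/mol in electronic energy above the separated molecules at M06-2X/6-311+G(d,p)//B3LYP-D3(BJ)/def2-SVP in the gas phase, along with a reaction energy of -56.0 kcal/mol in electronic energy between the separate, relaxed molecules of the two sides at M06-2X/6-311+G(d,p)//B3LYP-D3(BJ)/def2-SVP in the gas phase. Going from B3LYP-D3(BJ)/def2-SVP to M06-2X/6-311+G(d,p)//B3LYP-D3(BJ)/def2-SVP, in electronic energy in the gas phase, raises the barrier, counted from the separated molecules, by 5.5 kcal/mol. The other yields a barrier of 23.5 kcal/mol in electronic energy above the separated molecules at M06-2X/def2-TZVP//B3LYP-D3(BJ)/def2-SVP in the gas phase, along with a reaction energy of -45.2 kcal/mol in electronic energy between the separate, relaxed molecules of the two sides at M06-2X/def2-TZVP//B3LYP-D3(BJ)/def2-SVP in the gas phase. Going from B3LYP-D3(BJ)/def2-SVP to M06-2X/def2-TZVP//B3LYP-D3(BJ)/def2-SVP, in electronic energy in the gas phase, raises the barrier, counted from the separated molecules, by 11.8 kcal/mol.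

Two levels remain, each with a functional of its own and one of the two basis sets just met. The first of them yields a barrier of 20.0 kcal/mol in electronic energy above the separated molecules at ωB97X-D/6-311+G(d,p)//B3LYP-D3(BJ)/def2-SVP in the gas phase, along with a reaction energy of -54.4 kcal/mol in electronic energy between the separate, relaxed molecules of the two sides at ωB97X-D/6-311+G(d,p)//B3LYP-D3(BJ)/def2-SVP in the gas phase. Going from B3LYP-D3(BJ)/def2-SVP to ωB97X-D/6-311+G(d,p)//B3LYP-D3(BJ)/def2-SVP, in electronic energy in the gas phase, raises the barrier, counted from the separated molecules, by 8.3 kcal/mol. The second yields a barrier of 23.2 kcal/mol in electronic energy above the separated molecules at ωB97M-V/def2-TZVP//B3LYP-D3(BJ)/def2-SVP in the gas phase, along with a reaction energy of -46.6 kcal/mol in electronic energy between the separate, relaxed molecules of the two sides at ωB97M-V/def2-TZVP//B3LYP-D3(BJ)/def2-SVP in the gas phase. Going from B3LYP-D3(BJ)/def2-SVP to ωB97M-V/def2-TZVP//B3LYP-D3(BJ)/def2-SVP, in electronic energy in the gas phase, raises the barrier, counted from the separated molecules, by 11.5 kcal/mol.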